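The forecaster saw only the drawn structures, the two bonds that change, the method and the medium; it saw no geometry, no energy and no frequency. The starting molecule is `CC(C#N)CC(N)=O`, labelled `C[CH:4](CC(N)=O)[C:6]#[N:1]`. The carbon atom C4 carries a methyl group, a methylene group that leads on to a primary amide, one hydrogen and the cyano group, whose carbon is C6 and whose nitrogen is N1. The product is `[C-:6]#[N+:1][CH:4](C)CC(N)=O`. In it the same two-atom unit is attached through its other end. Reading one drawing against the other, C4-C6 breaks and C4-N1 forms, while the triple bond between C6 and N1 is drawn on both sides. No second molecule takes part.

The forecaster pictured the migrating carbon bridging C6 and N1 in a three-membered arrangement. It reasoned that the cyano unit would slide sideways past C4 with its triple bond largely kept. The forecaster argued that C4 would take on partial positive charge in the bridged arrangement, and it thought that the alkyl groups on C4 should ease that charge. The amide was expected to remain a spectator. The forecaster assumed that the product would lie above the starting molecule in energy, and it concluded that the barrier should be large for that reason, though tempered by the substitution at C4. Both changing bonds were expected to be stretched to similar lengths at the saddle point, with the forming bond expected to be the longer of the two. The forecaster reasoned that an energetically costly product should shift the saddle point toward the product side, and it judged the transition state to be late.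

The geometry comes before the energy. At the start, the optimised structure has C4-C6 measuring 1.47 Å at the reactant end of the path, and the saddle point shows C4-C6 measuring 1.90 Å at the transition state. For this breaking bond, the forecast of 1.92 Å for C4-C6 came out 0.02 Å too long, which counts as a hit. The other contact of C4 is found with C4-N1 measuring 2.03 Å, on the way to C4-N1 measuring 1.43 Å at the product end of the path. The blind forecast of 1.98 Å for C4-N1 at the transition state came out 0.05 Å too short, which counts as a hit. The stationary point carries a single imaginary frequency of 500i cm-1, and within that mode C4-N1 makes up 61% of the stretching of the two forming and breaking bonds in the imaginary mode.

The height of the saddle point needs a convention: energies are given in electronic energy at ωB97M-V/def2-TZVP//B3LYP-D3(BJ)/def2-SVP in the gas phase, unless something else is named, and a barrier is counted from the minimum at the reactant end of the path. Three methods were applied to the same structures: with the saddle point and the minima on both sides kept as optimised at B3LYP-D3(BJ)/def2-SVP, the barrier in electronic energy above the minimum at the reactant end of the path in the gas phase comes to 61.9 kcal/mol at B3LYP-D3(BJ)/def2-SVP, 60.2 kcal/mol at M06-2X/def2-TZVP and 58.7 kcal/mol at ωB97M-V/def2-TZVP. Concerning the height, the blind forecast of 45.0 kcal/mol for the barrier in electronic energy above the minimum at the reactant end of the path at ωB97M-V/def2-TZVP//B3LYP-D3(BJ)/def2-SVP in the gas phase came out 13.7 kcal/mol too low. The other end of the path is characterised by a reaction energy of 19.0 kcal/mol in electronic energy between the minima at the two ends of the path at ωB97M-V/def2-TZVP//B3LYP-D3(BJ)/def2-SVP in the gas phase.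

What remains is the place of the saddle point on the path. That question is put to the bond orders, and here by bond order is meant the Wiberg bond order in the IAO basis, by charge the IAO charge, at B3LYP-D3(BJ)/def2-SVP. The electronic structure at the saddle point has a bond order of 0.49 for C4-C6 at the transition state and a bond order of 0.35 for C4-N1. Expressed as progress, C4-C6 has made 54% of its change in bond order, and C4-N1 has made 34% of its change in bond order. The two are combined in one figure: on average the two forming and breaking bonds stand at 44% of their change in bond order. As for the course of the path, the path has a single stage. On the place of the saddle point along it, the blind forecast that the transition state would be late does not hold: the saddle point is central.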